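How high is the barrier when a ketone takes up hydrogen from a ruthenium complex? We write the step on the board and read it from start to end. `Cc1ccc2c3c1C[C@@H]1[C@@H]4C[C@@H](C)[C@@](C[C:2]2=[O:5])(C(=O)O4)[C@]31[OH:1].[RuH:4]1<-2<-3<-4<-5<-6(<-[cH]7[c]2(C)[cH]3[c]4([cH]6[c]75C)C)<-[NH2:3]CC[N]1S(=[O:7])(=O)c1ccc(cc1)C>>Cc1ccc2c3c1C[C@@H]1[C@@H]4C[C@@H](C)[C@@](C[C@@H:2]2[OH:5])(C(=O)O4)[C@]31[OH:1].[Ru:4]1<-2<-3<-4<-5<-6([NH:3]CC[N]1S(=O)(c1ccc(cc1)C)=[O:7])<-[c]1([cH]2[c]6([cH]5[c]4(C)[cH]13)C)C`

The step is the reduction of a carbonyl group by a ruthenium hydride and the amine bound beside it. We begin with the metal, the centre of the whole drawing. At the start Ru4 bears mesitylene and a tosylated ethylenediamine. A neural network potential named OrbMol v2 gave both geometries and energies. Back on the board, the sulfonyl nitrogen and N3 both sit on Ru4, which also holds H4 as a hydride. N3 holds H3 and a second hydrogen, and that second hydrogen stays in place throughout the step. The partner is a fused polycyclic lactone. Its carbonyl group is C2-O5, and C2 sits in a ring, bonded to an aromatic carbon and a methylene carbon. The same framework carries a tertiary hydroxyl group, which holds H1. As drawn, C2-H4 and O5-H3 form, and Ru4-H4 and N3-H3 break. At the end of the drawing, C2 has become a stereocentre with one configuration, and the metal fragment keeps its amide nitrogen.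

The drawing leaves several questions open, and we write them beside it. Do the partners stay together as one unit? Which group of the ketone turns to the ring ligand? Do the hydride and the proton travel in step, or one after the other? What becomes of the contact between H1 and O7 of the sulfonyl group?

At the start and at the end the two molecules lie together as one complex. In the arrangement computed, the aromatic ring on C2 faces the ring ligand of Ru4. No bond lengths are given for the start and the end, as too few were checked.

We turn to the saddle point and take the hydride first. Ru4-H4 is 1.91 Å at the top of the barrier, and at the top of the barrier C2-H4 reads 1.23 Å. The hydride still bridges metal and carbon at the saddle point, nearer to carbon, while the proton is on the move. Then we follow the proton. N3-H3 is 1.15 Å at the top of the barrier, and O5-H3 is 1.36 Å at the top of the barrier. The angles along each transfer come next. The angle Ru4-H4-C2 measures 150° at the top of the barrier, and at the top of the barrier the angle N3-H3-O5 comes to 167°. We finish the geometry with the atoms that stay bonded. O5-C2 measures 1.33 Å at the top of the barrier, and Ru4-N3 comes to 2.09 Å at the top of the barrier. Now we check the side contact. In the starting form the distance H1···O7 is 1.8 Å, at the top of the barrier 2.0 Å, in the final form 2.0 Å. The path runs through to the alcohol, and it is less sure that no ion pair, with the hydride alone moved, lies on the way behind a saddle point of its own.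

We come to the energies and write them at the foot of the board. OrbMol v2 was fitted to ωB97M-V/def2-TZVPD; a small network trained at this level on similar steps corrected the electronic energies. Electronic energies include no zero-point energy, and a hydrogen moves in this step. Numbers mean gas-phase electronic energy, measured from the starting minimum. Our answer to the opening question is an activation barrier of 19.0 kcal/mol. The barrier is counted from a single conformer and arrangement of the partners, and a lower one is not ruled out. Counted from the start, the final form is 7.3 kcal/mol higher, and that leaves a return barrier of 11.7 kcal/mol.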